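`CO[CH2:8]/[CH:4]=[CH:7]\[CH:9]=[CH2:1]>>CO/[CH:8]=[CH:4]/[CH:7]=[CH:9]\[CH3:1]`

`Cl[CH2:8]/[CH:4]=[CH:7]\[CH:9]=[CH2:1]>>Cl/[CH:8]=[CH:4]/[CH:7]=[CH:9]\[CH3:1]`

As drawn, from left to right, either reaction is a [1,5]-sigmatropic hydrogen shift.

Both reactions share the same working part: an open chain of five carbons running C8, C4, C7, C9, C1, with double bonds at C4-C7 and C9-C1 and a methylene end at C1. C8 is the saturated carbon at the other end of the chain, and it carries the hydrogen H8 that moves. In both reactions the H8-C8 bond breaks and the H8-C1 bond forms. C8-C4 rises to a double bond, C7-C9 rises to a double bond, C4-C7 drops to a single bond and C9-C1 drops to a single bond. The one group changed stands on C8: a methoxy group in the methoxy member, a chlorine atom in the chloro member. It sits directly on the carbon that loses H8. Each product is an open diene ending in a methyl group at C1, with the methoxy group or the chlorine atom now on the double-bonded carbon C8.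

The energies at both levels rest on the geometries optimised at B3LYP-D3(BJ)/def2-SVP; the two barriers have the same kind of zero: the reactant at its lowest located minimum; gaps of 1.0 kcal/mol or less are left uncalled; the numbers compared are electronic energies in the gas phase.

At B3LYP/def2-SVP the calculation gives 32.3 kcal/mol for the methoxy member and 34.3 kcal/mol for the chloro member: the methoxy member has the lower barrier, by 2.0 kcal/mol.

At B3LYP-D3(BJ)/def2-SVP the barrier is 31.2 kcal/mol for the methoxy member and 33.1 kcal/mol for the chloro member: the methoxy member has the lower barrier, by 1.9 kcal/mol.

From B3LYP/def2-SVP to B3LYP-D3(BJ)/def2-SVP the methoxy member's barrier moves by -1.1 kcal/mol and the chloro member's by -1.2 kcal/mol; the chloro member's barrier less the methoxy member's makes a gap of +2.0 kcal/mol before the change and of +1.9 kcal/mol after, a move of 0.1 kcal/mol.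

Across 155 counted pairs of 114 reactions in this class, 1.9 kcal/mol is the median size of a barrier's move and 0.4 kcal/mol that of a gap's; eight of ten gaps move by 0.8 kcal/mol or less; the order that is called at B3LYP/def2-SVP, in 63 pairs, stands at B3LYP-D3(BJ)/def2-SVP in 54, is turned round in none and is too close to call in 9; the count takes in this pair too.

As for a further pair of this class, take the gap at B3LYP/def2-SVP as the estimate of the gap at B3LYP-D3(BJ)/def2-SVP, usually to within 0.8 kcal/mol; a single barrier is another matter: its median move, 1.9 kcal/mol, is at least twice the gap's, 0.4 kcal/mol; these numbers are on the change of level alone, not on how true either level is.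

Worked on this pair: a move of 0.1 kcal/mol, within the allowance of 0.8 kcal/mol; the order of the two holds, with the methoxy member the lower at B3LYP/def2-SVP as at B3LYP-D3(BJ)/def2-SVP.

How often such an estimate holds was counted on some computed cases of the class; for further cases it may hold less often.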